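Cyclopropyl member: `C[C:4]#[N+:3][CH2-:6].C[C:9](C1CC1)=[CH2:2]>>C[C:4]1=[N:3][CH2:6][CH2:2][C@:9]1(C)C1CC1`. Methylthio member: `C[C:4]#[N+:3][CH2-:6].CS[C:9](C)=[CH2:2]>>CS[C@:9]1(C)[C:4](C)=[N:3][CH2:6][CH2:2]1`. Taken from left to right as drawn, the one reaction is a 1,3-dipolar cycloaddition of a nitrile ylide to an alkene and so is the other.

The cyclopropyl member and the methylthio member differ in one group, the one on C9: a cyclopropyl group bound through a ring carbon in the cyclopropyl member, a methylthio group bound through sulfur in the methylthio member. The left-hand side of each reaction holds two separate molecules. One is the nitrile ylide, identical in both members: a chain running from C4 through N3 to C6, with a carbon-nitrogen triple bond, a formal positive charge on N3 and a formal negative charge on the methylene end C6. The other is an alkene whose terminal methylene carbon C2 is double-bonded to C9, and C9 also carries a methyl group and the varied group. The right-hand side is one neutral molecule, a five-membered ring with one nitrogen in it. Two bonds are new there: C4-C9 and C6-C2 form, and the ring closes through C4, N3, C6, C2 and C9. No pair of atoms loses its connection: C9-C2 drops to a single bond, and the carbon-nitrogen triple bond stands as a double bond in the ring, with both formal charges gone. The varied group sits directly on C9, an atom whose bonds change, on both sides of each reaction; on the right-hand side C9 is a ring carbon with four single bonds.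

One definition serves both members: right-hand side less left-hand side, taken between the separate, relaxed molecules of the two sides; the same structures, those optimised in the gas phase, are used in both media; only the medium changes; the reaction energies stay electronic and at B3LYP-D3(BJ)/def2-SVP; reaction energies are ranked with their signs, the more negative being the lower, and not ranked at 1.0 kcal/mol or less apart. In the gas phase the reaction energy of the cyclopropyl member is -69.1 kcal/mol and that of the methylthio member -72.7 kcal/mol; the two differ by 3.6 kcal/mol, with the methylthio member the lower. In a conductor-like polarizable continuum model of toluene the cyclopropyl member shows a reaction energy of -69.1 kcal/mol, the methylthio member one of -72.3 kcal/mol; the difference comes to 3.2 kcal/mol, and the lower value belongs to the methylthio member. The methylthio member's reaction energy less the cyclopropyl member's equals the energy of an exchange on paper, in which the methylthio member's reaction runs forwards and the cyclopropyl member's backwards. The shifts from the gas phase to the conductor-like model of toluene are 0.0 kcal/mol (the cyclopropyl member) and +0.4 kcal/mol (the methylthio member); with its sign, the difference is -3.6 kcal/mol before and -3.2 kcal/mol after the change, 0.4 kcal/mol apart. For this class the count runs over 149 pairs, which draw on 176 reactions: the median shift of a reaction energy is 0.3 kcal/mol in size, the median change of a difference 0.2 kcal/mol; eight in ten differences change by 0.3 kcal/mol or less; ranking is possible in the gas phase for 115 pairs: in the conductor-like model of toluene the ranking comes out the same in 113, opposite in none, too close to call in 2; this pair was itself counted. If the pair is a new one of this class, estimate the difference in the conductor-like model of toluene by the one in the gas phase; eight times out of ten the two lie within 0.3 kcal/mol; of the 115 ranked pairs the ranking survives in 113; for a single reaction energy the median shift is 0.3 kcal/mol, above the difference's 0.2 kcal/mol yet under two times that; what is measured is the change of medium, not the error of the continuum model. This pair's own difference changes by 0.4 kcal/mol between the two settings, outside the rule's 0.3 kcal/mol; the methylthio member stays the lower member, in the gas phase and in the conductor-like model of toluene.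

How often such an estimate holds was counted on some computed cases of the class; for further cases it may hold less often.

With the geometries unchanged, a better level, ωB97M-V/def2-TZVP, gives gas-phase reaction energies of -76.4 kcal/mol for the cyclopropyl member and -78.6 kcal/mol for the methylthio member.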